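How high is the barrier for this ring to move? I turn to the drawing. `[N:2]1([c:1]2[n:5]c(=O)c3cc(C(F)(F)F)cc([N+](=O)[O-])c3s2)[CH2:9][CH2:10][C@@H:8]([c:6]2ccc(cc2)F)[C@@H:3]([CH2:7]1)[OH:4]` I read it atom by atom. C1 belongs to a fused core with a sulfur, N5 and a ring carbonyl. The benzene part of that core carries a trifluoromethyl group and a nitro group. N2 hangs on C1. From N2 the saturated ring runs through C7, C3, C8, C10 and C9, then back to N2. These are the atoms that move. C3 holds the hydroxyl oxygen O4. Its neighbour C8 holds a fluorophenyl ring through C6. Behind both energies and geometries stands OrbMol v2, which is a neural network potential. Where do those two groups stand at the start? In the chair, C6 on C8 is equatorial and O4 on C3 is equatorial. What happens here is a piperidine ring moving out of its chair. What shape does the ring reach? A chair lies at the start and a boat-like form at the end. What happens at N2 on the way? In the chair the total of the bond angles around N2 is about 355°, at the saddle point 360°, in the boat-like form about 360°. How deep is the fold at each point? In the chair the total pucker of the ring is 0.57 Å, at the transition state 0.59 Å, in the boat-like form 0.74 Å. The potential aims to copy ωB97M-V/def2-TZVPD. What does the core do about its bond to the ring? At the saddle point the tilt about C1-N2, counted from flat, comes to about 5°. Now I want the energies. What does the climb cost? The zero is the first minimum, with gas-phase electronic energy. I read a barrier of 7.1 kcal/mol for this step. The path was followed from one starting conformer. The step ends 3.1 kcal/mol above its start. I note a return barrier of 4.0 kcal/mol. The step ends short of the opposite chair, which was not computed.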